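`O=c1o[cH:2][cH:4][cH:8][cH:9]1.C[Si](C)(C)O[CH:7]=[CH2:3]>>C[Si](C)(C)O[C@@H:7]1[C@@H:2]2OC(=O)[C@@H:9]([CH:8]=[CH:4]2)[CH2:3]1`

`O=c1o[cH:2][cH:4][cH:8][cH:9]1.C1CC1[CH:7]=[CH2:3]>>O=C1O[C@H:2]2[CH:4]=[CH:8][C@@H:9]1[CH2:3][C@H:7]2C1CC1`

Each of the two reactions drawn here, read from left to right, is a Diels-Alder reaction of a 2-pyrone with an alkene.

Single change between the two: the group on C7. The trimethylsiloxy member has an oxygen there, and that oxygen carries a silicon with three methyl groups; the cyclopropyl member has a three-membered carbon ring there, joined through one of its ring carbons. The rest is common to both. The ring partner is the same pyrone in each reaction: six ring atoms, five carbons and one oxygen, with a carbonyl carbon between that oxygen and C9. Its diene carbons run C2, C4, C8, C9, and C2 is the one bonded to the ring oxygen. The alkene carbons are C7 and C3, with C3 a methylene end.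

Two bonds form, C9-C3 and C2-C7, and no bond is drawn as breaking. C3-C7, C4-C2 and C9-C8 each drop to a single bond, and C8-C4 rises to a double bond. C7 is one end of the new C2-C7 bond, so the changed group sits directly on a reacting atom. Each product is a bicyclic lactone with C2 and C9 as bridgeheads, linked by three two-atom bridges: the ring oxygen with the carbonyl carbon, C4 with C8, and C7 with C3.

The barriers are given in electronic energy, all of them at B3LYP-D3(BJ)/def2-SVP; gaps of 1.0 kcal/mol or less are left uncalled; the two barriers have the same kind of zero: the separated molecules; one set of geometries, from the gas phase, serves both media.

The barriers in the gas phase are 17.1 kcal/mol for the trimethylsiloxy member and 17.6 kcal/mol for the cyclopropyl member: 0.5 kcal/mol apart, and so too close to call.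

In a conductor-like polarizable continuum model of acetonitrile, the trimethylsiloxy member has a barrier of 19.6 kcal/mol and the cyclopropyl member one of 18.3 kcal/mol; the cyclopropyl member's is the lower by 1.3 kcal/mol.

Set against the gas phase, the conductor-like model of acetonitrile moves the trimethylsiloxy member's barrier by +2.5 kcal/mol and the cyclopropyl member's by +0.7 kcal/mol; with its sign, as the cyclopropyl member's barrier less the trimethylsiloxy member's, the gap reads +0.5 kcal/mol and then -1.3 kcal/mol: a move of 1.8 kcal/mol.

For the 178 pairs counted in this class, which 125 reactions make up, 0.6 kcal/mol is the median size of a barrier's move and 0.7 kcal/mol that of a gap's; eight of ten gaps move by 1.2 kcal/mol or less; of the 128 pairs whose gap is called in the gas phase, the order in the conductor-like model of acetonitrile is the same in 111, the reverse in none and too close to call in 17; the count takes in this pair too.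

With a further pair of the class in view, the gap in the gas phase stands for the gap in the conductor-like model of acetonitrile, give or take 1.2 kcal/mol in eight cases of ten; a barrier's own median move, 0.6 kcal/mol, does not exceed a gap's 0.7 kcal/mol; none of these numbers says how accurate the continuum model is.

Here the gap moves by 1.8 kcal/mol, which is beyond the allowance of 1.2 kcal/mol; and an order that cannot be called in the gas phase is called in the conductor-like model of acetonitrile: the lower barrier is the cyclopropyl member's.

How often such an estimate holds was counted on some computed cases of the class; for further cases it may hold less often.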